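`C/[CH:2]=[CH:8]/[CH:5]=[CH2:9].CO/[CH:4]=[CH:7]/C#N`

What does it do to this cycloaddition when the methyl group on C2 of the diene becomes a cyano group?

That one group is the whole difference between the two reactions. The methyl member starts from the diene `C=C/C=C/C`, the cyano member from the diene `C=C/C=C/C#N`, and both meet the same partner, `CO/C=C/C#N`. Here is the reaction with its atoms labelled: `C/[CH:2]=[CH:8]/[CH:5]=[CH2:9].CO/[CH:4]=[CH:7]/C#N>>CO[C@@H:4]1[C@@H:2](C)[CH:8]=[CH:5][CH2:9][C@H:7]1C#N`.

Follow the atoms. C2 and C9 are the two ends of the diene, C4 and C7 the two alkene carbons of the partner. C2-C4 forms and C9-C7 forms, and a ring of six atoms closes. Inside that ring C5-C8 rises to a double bond, while C9-C5, C8-C2 and C7-C4 each drop to a single bond. The group in question stands directly on C2, an atom that gains a bond.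

That placing opens several questions. What happens to the barrier? How far has each new bond come at the transition state, the one at C2 and the one at the other end of the diene? What charge do the reacting atoms carry there? And where does the step end?

Start with the energies: barriers are counted from the separated molecules; unless something else is named they are given in electronic energy, in the gas phase, at ωB97M-V/def2-TZVP//B3LYP-D3(BJ)/def2-SVP. Each member's transition state is the endo one; the exo paths are not compared here. Going from the methyl member to the cyano member lowers the barrier in electronic energy above the separated molecules at ωB97M-V/def2-TZVP//B3LYP-D3(BJ)/def2-SVP in the gas phase by 3.9 kcal/mol, from 27.0 kcal/mol to 23.1 kcal/mol.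

Now open up each transition state. For that we need bond orders and charges, and here the bond orders are of Wiberg's kind, in the IAO basis and the charges are IAO charges, at B3LYP-D3(BJ)/def2-SVP. The group sits on C2. The bond to ask about next is C2-C4, the new bond at that very atom. The share of its change in bond order that C2-C4 has made at the transition state of the methyl member, 40%, is larger than that at the transition state of the cyano member, 31%. Then look across to the other end of the diene, to C9-C7. The share of its change in bond order that C9-C7 has made at the transition state of the methyl member, 39%, is smaller than that at the transition state of the cyano member, 47%. How do the two bonds stand against each other within one member? At the transition state of the methyl member, C2-C4 and C9-C7 are about equally far along. In the cyano member, C9-C7 stands at 47% of its change in bond order at the transition state of the cyano member, and C2-C4 stands at 31% of its change in bond order. Where does that put the transition state on the path? The transition state is early in both members.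

Turn to the charges, beginning at the atom that carries the group. The charge on C2 at the transition state of the methyl member, -0.11 e, is more positive than that at the transition state of the cyano member, -0.23 e. C2 bonds to C4, and the charge on C4 at the transition state of the methyl member, 0.08 e, is more negative than that at the transition state of the cyano member, 0.11 e. The other new bond joins C7 to C9. The charge on C7 at the transition state of the methyl member, -0.24 e, is more negative than that at the transition state of the cyano member, -0.20 e. C9 itself shows a charge of -0.24 e on C9 at the transition state of the methyl member and a charge of -0.22 e on C9 at the transition state of the cyano member.

Where does each member end up once the ring has closed? The reaction energy in electronic energy between the separate, relaxed molecules of the two sides at ωB97M-V/def2-TZVP//B3LYP-D3(BJ)/def2-SVP in the gas phase for the cyano member, -37.3 kcal/mol, is higher than that for the methyl member, -40.1 kcal/mol. Finally, the two barriers once more: the barrier in electronic energy above the separated molecules at B3LYP-D3(BJ)/def2-SVP in the gas phase for the cyano member, 17.2 kcal/mol, is lower than that for the methyl member, 21.0 kcal/mol.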